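`N#C[c:1]1[cH:7][cH:4]o[cH:3]1.C1CC1[CH:6]=[O:9]`

The bonds change within a ring of six atoms at the saddle point: C1, C3, O9, C6, C4 and C7. Four of them belong to the furan `N#C[c:1]1[cH:7][cH:4]o[cH:3]1`, which carries its cyano group on C1; the remaining two, C6 and O9, are the carbonyl group of the aldehyde `C1CC1[CH:6]=[O:9]`, whose C6 also bears the cyclopropyl ring. The product `N#C[C:1]1=[CH:7][C@@H:4]2O[C@H:3]1[O:9][C@@H:6]2C1CC1` shows what has to happen. C4-C6 forms and C3-O9 forms, so the two carbon atoms next to the furan oxygen are bridged by the former carbonyl group. Inside the furan, C4-C7 drops to a single bond and C1-C3 drops to a single bond, while C7-C1 rises to a double bond. The carbonyl bond C6-O9 drops to a single bond. The saddle point located for this step is the endo one.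

The case is of interest to a reviewer as an example of how a quoted barrier depends on the level named with it. How high does the saddle point lie above the two separate molecules, and how does the bicyclic product lie relative to them? How do those numbers differ when the same structures are evaluated at other levels? As a convention for what comes next, energies are given in electronic energy at B3LYP-D3(BJ)/def2-SVP in the gas phase, unless something else is named, and a barrier is counted from the separated molecules. At the geometry's own level the calculation finds a barrier in electronic energy above the separated molecules at B3LYP-D3(BJ)/def2-SVP in the gas phase that comes to 28.2 kcal/mol. For the product side it returns a reaction energy in electronic energy between the separate, relaxed molecules of the two sides at B3LYP-D3(BJ)/def2-SVP in the gas phase that comes to 8.8 kcal/mol.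

The optimised structures of the saddle point and of the minima on both sides are now kept as they are, and the energy alone is evaluated anew. The other entries are taken one by one. With the dispersion correction left out of the name, the result is a barrier in electronic energy above the separated molecules at B3LYP/def2-SVP//B3LYP-D3(BJ)/def2-SVP in the gas phase that comes to 34.5 kcal/mol. Against the geometry's own level, in electronic energy in the gas phase, the change from B3LYP-D3(BJ)/def2-SVP to B3LYP/def2-SVP//B3LYP-D3(BJ)/def2-SVP raises the barrier, counted from the separated molecules, by 6.3 kcal/mol. The accompanying value for the whole step is a reaction energy in electronic energy between the separate, relaxed molecules of the two sides at B3LYP/def2-SVP//B3LYP-D3(BJ)/def2-SVP in the gas phase that comes to 16.2 kcal/mol.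

What does the next entry in the series give? The calculation yields a barrier in electronic energy above the separated molecules at PBE0-D3(BJ)/def2-SVP//B3LYP-D3(BJ)/def2-SVP in the gas phase that comes to 24.1 kcal/mol. Here, in electronic energy in the gas phase, the change from B3LYP-D3(BJ)/def2-SVP to PBE0-D3(BJ)/def2-SVP//B3LYP-D3(BJ)/def2-SVP lowers the barrier, counted from the separated molecules, by 4.1 kcal/mol. Beside it stands a reaction energy in electronic energy between the separate, relaxed molecules of the two sides at PBE0-D3(BJ)/def2-SVP//B3LYP-D3(BJ)/def2-SVP in the gas phase that comes to 0.9 kcal/mol.

The final entry of the series is treated in the same manner. For the step as a whole it has a reaction energy in electronic energy between the separate, relaxed molecules of the two sides at ωB97X-D/def2-SVP//B3LYP-D3(BJ)/def2-SVP in the gas phase that comes to 4.5 kcal/mol. Its saddle point corresponds to a barrier in electronic energy above the separated molecules at ωB97X-D/def2-SVP//B3LYP-D3(BJ)/def2-SVP in the gas phase that comes to 29.0 kcal/mol. As for the comparison with the starting level, in electronic energy in the gas phase, the change from B3LYP-D3(BJ)/def2-SVP to ωB97X-D/def2-SVP//B3LYP-D3(BJ)/def2-SVP moves the barrier, counted from the separated molecules, by 0.8 kcal/mol, which counts as about the same.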